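`CC(=O)N[CH2:2][CH2:9][Se@@:5](C)=[O:1]>>CC(=O)N[CH:2]=[CH2:9].C[Se:5][OH:1]`

`C[Se@@:5](=[O:1])[CH2:9][CH2:2]c1ncco1>>C[Se:5][OH:1].c1coc([CH:2]=[CH2:9])n1`

Read from left to right, both reactions drawn here are of one class: each is a selenoxide syn elimination.

Same in both: a selenoxide selenium, Se5, carrying a methyl group and the oxygen O1, sits on a two-carbon chain, with C9 as the methylene bound to Se5 and C2 as the next carbon along, which holds H2. Same bonds in both, too. H2-O1 forms, H2-C2 breaks and C9-Se5 breaks, with H2 passing from carbon to oxygen. C2-C9 rises to a double bond, and Se5-O1 drops to a single bond. The drawing has one difference, the group on C2. In the acetamido member that group is bound to C2 through its nitrogen, which also carries its own hydrogen and the acetyl carbonyl. In the oxazol-2-yl member it is a five-membered oxazole ring, bound through the ring carbon that stands between its nitrogen and oxygen. Either way the changed group sits directly on a reacting atom, the carbon that gives up H2, and one bond away from C9. Products: each reaction gives an alkene, with the group still on C2 and C9 now a terminal methylene, plus one selenium compound, identical for both members, where Se5 keeps its methyl group and holds O1, and O1 holds the former H2.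

At 1.0 kcal/mol or less a gap counts as too close to call; one set of geometries, from B3LYP-D3(BJ)/def2-SVP, serves both levels; the zero of both barriers is the reactant at its lowest located minimum; the kind of energy and the medium stay the same throughout: electronic energy, in the gas phase.

At B3LYP-D3(BJ)/def2-SVP the calculation gives 22.0 kcal/mol for the acetamido member and 15.3 kcal/mol for the oxazol-2-yl member; the oxazol-2-yl member's is the lower by 6.7 kcal/mol.

The barriers at B3LYP-D3(BJ)/def2-TZVP are 24.5 kcal/mol for the acetamido member and 17.8 kcal/mol for the oxazol-2-yl member; between the two lies a gap of 6.7 kcal/mol, the oxazol-2-yl member being the lower.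

Between B3LYP-D3(BJ)/def2-SVP and B3LYP-D3(BJ)/def2-TZVP the two barriers move by +2.5 kcal/mol (the acetamido member) and +2.5 kcal/mol (the oxazol-2-yl member): taken as the oxazol-2-yl member's barrier less the acetamido member's, the gap is -6.7 kcal/mol before the change and after, the same to the tenth.

With 62 pairs of 64 reactions of this class counted, the same change of level moves a barrier by 2.5 kcal/mol in the median and a pair's gap by 0.5 kcal/mol, sizes without sign; eight of ten gaps move by 1.0 kcal/mol or less; 48 of the pairs have a gap that is called at B3LYP-D3(BJ)/def2-SVP: at B3LYP-D3(BJ)/def2-TZVP the order is kept in 43 of these, turned round in none and too close to call in 5; the count takes in this pair too.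

Should a further pair of this class come up, take the gap at B3LYP-D3(BJ)/def2-SVP as the estimate of the gap at B3LYP-D3(BJ)/def2-TZVP, usually to within 1.0 kcal/mol; a barrier by itself moves by 2.5 kcal/mol in the median, at least twice as far as a gap (0.5 kcal/mol); none of these numbers says how accurate either level is.

With 0.0 kcal/mol, the move of this pair's gap lies within the allowance of 1.0 kcal/mol; and the order stands: the lower barrier is the oxazol-2-yl member's at B3LYP-D3(BJ)/def2-SVP and at B3LYP-D3(BJ)/def2-TZVP.

How often such an estimate holds was counted on some computed cases of the class; for further cases it may hold less often.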